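In `C/[N:7]=[C:9](\C(F)(F)F)[O:3][c:1]1cccc(F)c1>>C[N:7]([C:9](C(F)(F)F)=[O:3])[c:1]1cccc(F)c1`, the bond C1-N7 forms and the bond C1-O3 breaks. The step drawn here, read from left to right, is a Chapman rearrangement. The fluorinated ring leaves O3 and arrives on N7, carried by its ring carbon C1. O3-C9 rises to a double bond, and C9-N7 drops to a single bond. N7 keeps its methyl group and C9 keeps its trifluoromethyl group.

What has to be known before anyone quotes a barrier for this step? How high is the saddle point between these two structures, and in which kind of energy is that height given? Does the figure move when the kind of energy changes? A sceptic wants the definition in hand first. For all that comes, unless the sentence names something else, read every energy as electronic energy at ωB97M-V/def2-TZVP on geometries from B3LYP-D3(BJ)/def2-SVP in the gas phase and every barrier as measured from the reactant at its lowest located minimum.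

The climb comes out as a 43.1 kcal/mol barrier at ωB97M-V/def2-TZVP//B3LYP-D3(BJ)/def2-SVP in the gas phase, in electronic energy, above the reactant at its lowest located minimum. What happens once the vibrations enter at their zero point? The calculation then has a 41.3 kcal/mol barrier at ωB97M-V/def2-TZVP//B3LYP-D3(BJ)/def2-SVP in the gas phase, in electronic energy with zero-point energy, above the reactant at its lowest located minimum. Does the geometry method see a shift too? At B3LYP-D3(BJ)/def2-SVP in the gas phase, electronic energy with zero-point energy in place of electronic energy lowers the barrier, counted from the reactant at its lowest located minimum, by 1.8 kcal/mol.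

Enthalpy is the next kind to ask about, and here the saddle point stands at a 41.3 kcal/mol barrier at ωB97M-V/def2-TZVP//B3LYP-D3(BJ)/def2-SVP in the gas phase, in enthalpy, above the reactant at its lowest located minimum. The free energy of activation is the difference in Gibbs free energy between the transition state and the reactant, the quantity that enters the rate constant of transition state theory. For this step the calculation arrives at a 41.4 kcal/mol barrier at ωB97M-V/def2-TZVP//B3LYP-D3(BJ)/def2-SVP in the gas phase, in free energy (harmonic, 1 atm), above the reactant at its lowest located minimum. Do the low modes need separate care? Treated after Grimme, they leave a 41.3 kcal/mol barrier at ωB97M-V/def2-TZVP//B3LYP-D3(BJ)/def2-SVP in the gas phase, in free energy (low modes after Grimme, 1 atm), above the reactant at its lowest located minimum.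

The standard state is the last thing to check. With harmonic vibrations the figure is a 41.4 kcal/mol barrier at ωB97M-V/def2-TZVP//B3LYP-D3(BJ)/def2-SVP in the gas phase, in free energy (harmonic, 1 M), above the reactant at its lowest located minimum. With the Grimme treatment it is a 41.3 kcal/mol barrier at ωB97M-V/def2-TZVP//B3LYP-D3(BJ)/def2-SVP in the gas phase, in free energy (low modes after Grimme, 1 M), above the reactant at its lowest located minimum.

Where does the step lead? The path shows a -19.7 kcal/mol reaction energy at B3LYP-D3(BJ)/def2-SVP in the gas phase, in electronic energy, between the minima at the two ends of the path. The step has a -18.3 kcal/mol reaction energy at ωB97M-V/def2-TZVP//B3LYP-D3(BJ)/def2-SVP in the gas phase, in electronic energy, between the minima at the two ends of the path.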